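Look at what sits on the reacting atoms in this reaction: `C/[N:7]=[C:9](\C(F)(F)F)[O:8][c:6]1ccc(-c2ccoc2)cc1>>C[N:7]([C:9](C(F)(F)F)=[O:8])[c:6]1ccc(-c2ccoc2)cc1`. The step drawn here, read from left to right, is a Chapman rearrangement.

What do you see around C9 on the left? C9 carries a trifluoromethyl group and is joined to two heteroatoms: to N7 by a double bond and to O8 by a single bond. What does N7 bear besides C9? A methyl group. O8 is the bridge: it links C9 to C6, and C6 is a carbon of a benzene ring. Now go round that six-membered ring to the carbon opposite C6, the para position. There you find a five-membered furan ring, attached through one of its carbons that has no bond to the furan oxygen. The furan ring, the methyl group and the trifluoromethyl group all come through the step as drawn on the left.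

So what has to change? Four bonds, all among the atoms C6, N7, O8 and C9. C6-O8 breaks, and the benzene ring loses its oxygen at C6. C6-N7 forms, and the same ring carbon now holds the nitrogen. O8-C9 rises to a double bond, and C9-N7 drops to a single bond. What do you have on the right? An amide: N7 bears the methyl group, the ring carbon C6 and C9, while C9 bears O8 as its carbonyl oxygen and the trifluoromethyl group.

Geometries from B3LYP-D3(BJ)/def2-SVP; on them electronic energies in the gas phase, barriers from the reactant at its lowest located minimum. From B3LYP/def2-SVP to B3LYP-D3(BJ)/def2-SVP this step's barrier goes from 44.4 kcal/mol to 43.9 kcal/mol: by -0.5 kcal/mol. For that change the class's median is -0.3 kcal/mol over 117 steps computed alike; eight of ten lie between -1.6 kcal/mol and +0.2 kcal/mol; this step lies inside that span. Between B3LYP/def2-SVP and B3LYP-D3(BJ)/def2-SVP the class's median move is small, -0.3 kcal/mol: on a next step of this class computed alike it is the allowance that counts: 1.3 kcal/mol around the barrier at B3LYP/def2-SVP with the median added, as in eight of ten or more of these steps. This step's own sum, 44.1 kcal/mol, misses its barrier at B3LYP-D3(BJ)/def2-SVP by 0.2 kcal/mol: within the allowance; without the median added the miss is 0.5 kcal/mol; this step is one of the 117 steps counted.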